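`CC(C)OC[C@@:9]1([O:7]C)[N:2]=[N:5]1`

On the ring carbon C9 of the reactant sit a methoxy group, attached through O7, and an isopropoxymethyl group, attached through its methylene carbon: `CC(C)OC[C@@:9]1([O:7]C)[N:2]=[N:5]1>>CC(C)OC[C:9][O:7]C.[N:2]#[N:5]`.

The step drawn here, read from left to right, is a loss of dinitrogen from a diazirine to a carbene.

The reactant `C[O:7][C:9]1(COC(C)C)[N:2]=[N:5]1` holds a three-membered ring. Its members are C9, N2 and N5. C9 is joined by single bonds to N2 and to N5, and neither nitrogen carries a substituent. From the methylene carbon on C9, the side chain runs to an ether oxygen and ends in an isopropyl group. O7 carries a methyl group as its second partner. The product side holds two separate molecules. The carbene `C[O:7][C:9]COC(C)C` contains C9, which has two neighbours there, O7 and the methylene carbon, and bears no hydrogen. Dinitrogen `[N:2]#[N:5]` consists of N2 and N5 alone. C9-N2 and C9-N5 are gone on the product side, and both break in the same step. No bond joins two atoms on the product side that were unbonded in the reactant. N2-N5 is drawn double in the ring and triple in dinitrogen.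

The geometries come from B3LYP-D3(BJ)/def2-SVP and stay the same at both levels; each reaction energy is taken between the separate, relaxed molecules of the two sides; the comparison is of electronic energies in the gas phase. This step's reaction energy is 1.2 kcal/mol at M06-2X/def2-TZVP and -1.4 kcal/mol at ωB97M-V/def2-TZVP; that is a shift of -2.6 kcal/mol; so the reaction energy changes sign with the level. Among the 107 steps counted for this class, the median shift is -2.6 kcal/mol and eight of ten fall between -2.9 kcal/mol and -1.8 kcal/mol; among those counted, this step lies inside that span. As to a further step of the class, the estimate of the reaction energy at ωB97M-V/def2-TZVP is the value at M06-2X/def2-TZVP less 2.6 kcal/mol, usually to within 0.8 kcal/mol, that span's farthest reach from its median; that margin is on the change of level alone. Worked on this step, 1.2 kcal/mol less 2.6 kcal/mol makes -1.4 kcal/mol: the value at ωB97M-V/def2-TZVP, to the tenth.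

How often such an estimate holds was counted on some computed cases of the class; for further cases it may hold less often.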